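The reaction as drawn is `C/[N:3]=[C:6](CC#N)/[CH:7]=[C:8](/C)[O:4][C:2](C)=O>>C[N:3](/[C:6](CC#N)=[CH:7]\[C:8](C)=[O:4])[C:2](C)=O`. On the left, N3 carries a methyl group and is doubly bonded to C6. C6 carries a cyanomethyl group and is joined to C7, which is doubly bonded to C8. C8 carries a methyl group and O4, and O4 carries the acetyl group through its carbonyl carbon C2. On the right, that acetyl group is bonded to N3, and O4 is the oxygen of a ketone at C8.

What must change to get there? N3-C2 forms and O4-C2 breaks. C6-C7 rises to a double bond, and so does C8-O4. N3-C6 drops to a single bond, and so does C7-C8. As drawn, from left to right, this step is a 1,5-shift of an acyl group from oxygen to nitrogen.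

The drawings leave three things open. How high is the barrier? What energy separates the two sides? And what becomes of each number when the level is changed?

The saddle point and the minima on both sides were optimised at B3LYP-D3(BJ)/def2-SVP in gas phase, and every other level named here is a single point on those structures. Energies are given in electronic energy at B3LYP-D3(BJ)/def2-SVP in the gas phase, unless something else is named, and a barrier is counted from the reactant at its lowest located minimum.

What has to be known before anything else is the number at the geometry's own level. The calculation gives a barrier of 8.5 kcal/mol in electronic energy above the reactant at its lowest located minimum at B3LYP-D3(BJ)/def2-SVP in the gas phase. For the two sides, the computed result is a reaction energy of -10.9 kcal/mol in electronic energy between the separate, relaxed molecules of the two sides at B3LYP-D3(BJ)/def2-SVP in the gas phase.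

Now the same basis set with a different level, B3LYP/def2-SVP. This single point yields a barrier of 9.5 kcal/mol in electronic energy above the reactant at its lowest located minimum at B3LYP/def2-SVP//B3LYP-D3(BJ)/def2-SVP in the gas phase. Between the two sides it has a reaction energy of -9.9 kcal/mol in electronic energy between the separate, relaxed molecules of the two sides at B3LYP/def2-SVP//B3LYP-D3(BJ)/def2-SVP in the gas phase.

What about a different basis set? The level to check is B3LYP-D3(BJ)/def2-TZVP, which brings a barrier of 9.8 kcal/mol in electronic energy above the reactant at its lowest located minimum at B3LYP-D3(BJ)/def2-TZVP//B3LYP-D3(BJ)/def2-SVP in the gas phase. For the two sides there is a reaction energy of -10.0 kcal/mol in electronic energy between the separate, relaxed molecules of the two sides at B3LYP-D3(BJ)/def2-TZVP//B3LYP-D3(BJ)/def2-SVP in the gas phase. Set against B3LYP-D3(BJ)/def2-SVP, B3LYP-D3(BJ)/def2-TZVP//B3LYP-D3(BJ)/def2-SVP raises the barrier, counted from the reactant at its lowest located minimum, by 1.3 kcal/mol, both in electronic energy in the gas phase.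

Does one basis set with another functional settle anything? Three levels remain to be asked, each on the same structures. The single point at M06-2X/def2-TZVP comes to a barrier of 11.6 kcal/mol in electronic energy above the reactant at its lowest located minimum at M06-2X/def2-TZVP//B3LYP-D3(BJ)/def2-SVP in the gas phase. Its figure for the two sides is a reaction energy of -9.0 kcal/mol in electronic energy between the separate, relaxed molecules of the two sides at M06-2X/def2-TZVP//B3LYP-D3(BJ)/def2-SVP in the gas phase. Set against B3LYP-D3(BJ)/def2-SVP, M06-2X/def2-TZVP//B3LYP-D3(BJ)/def2-SVP raises the barrier, counted from the reactant at its lowest located minimum, by 3.1 kcal/mol, both in electronic energy in the gas phase.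

Next stands a barrier of 10.8 kcal/mol in electronic energy above the reactant at its lowest located minimum at ωB97X-D/def2-TZVP//B3LYP-D3(BJ)/def2-SVP in the gas phase. With it comes a reaction energy of -11.1 kcal/mol in electronic energy between the separate, relaxed molecules of the two sides at ωB97X-D/def2-TZVP//B3LYP-D3(BJ)/def2-SVP in the gas phase. Set against B3LYP-D3(BJ)/def2-SVP, ωB97X-D/def2-TZVP//B3LYP-D3(BJ)/def2-SVP raises the barrier, counted from the reactant at its lowest located minimum, by 2.3 kcal/mol, both in electronic energy in the gas phase.

The remaining level brings a barrier of 10.4 kcal/mol in electronic energy above the reactant at its lowest located minimum at ωB97M-V/def2-TZVP//B3LYP-D3(BJ)/def2-SVP in the gas phase. Beside it stands a reaction energy of -10.3 kcal/mol in electronic energy between the separate, relaxed molecules of the two sides at ωB97M-V/def2-TZVP//B3LYP-D3(BJ)/def2-SVP in the gas phase. Set against B3LYP-D3(BJ)/def2-SVP, ωB97M-V/def2-TZVP//B3LYP-D3(BJ)/def2-SVP raises the barrier, counted from the reactant at its lowest located minimum, by 2.0 kcal/mol, both in electronic energy in the gas phase.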